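`C[C:7]#[N+:5][CH2-:4].C[C:9]#[C:2]c1ccccc1`

What does replacing the phenyl group on C2 with a methoxymethyl group do to the barrier and the transition state of this ring closure?

The phenyl member is drawn as `C[C:7]#[N+:5][CH2-:4].C[C:9]#[C:2]c1ccccc1>>C[C:7]1=[N:5][CH2:4][C:9](C)=[C:2]1c1ccccc1`, and the methoxymethyl member as `C[C:7]#[N+:5][CH2-:4].COC[C:2]#[C:9]C>>COC[C:2]1=[C:9](C)[CH2:4][N:5]=[C:7]1C`. Both members share the partner `C[C:7]#[N+:5][CH2-:4]`. In it, C4 is a methylene end with a formal negative charge, and C7, triple-bonded to N5, carries a methyl group. The alkyne has its triple bond between C2 and C9, and C9 carries a methyl group in both members. The two new bonds are C7-C2 and C4-C9. The product of the first member, `C[C:7]1=[N:5][CH2:4][C:9](C)=[C:2]1c1ccccc1`, holds a five-membered ring. The group that varies sits on C2, an atom that gains a bond. In the phenyl member a ring carbon is bonded straight to C2. In the methoxymethyl member a saturated carbon stands between C2 and the ether oxygen.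

The forecaster reasoned that a phenyl ring on C2 would extend the conjugation of the triple bond and lower its accepting orbital. The ring should also spread charge at C2 in the transition state. The forecaster judged that a saturated methoxymethyl group would leave the alkyne a sluggish partner. The forecaster concluded that the phenyl member would have the lower barrier, and it guessed a size for the gap.

The level is ωB97M-V/def2-TZVP//B3LYP-D3(BJ)/def2-SVP in the gas phase, the energies are given in electronic energy and a barrier is counted from the separated molecules, unless something else is named. On the order of the two members, the blind forecast that the phenyl member would have the lower barrier does not hold: the barrier in electronic energy above the separated molecules at ωB97M-V/def2-TZVP//B3LYP-D3(BJ)/def2-SVP in the gas phase for the methoxymethyl member, 8.0 kcal/mol, is lower than that for the phenyl member, 9.5 kcal/mol. The blind forecast of 2.5 kcal/mol for the gap by which the phenyl member would lie below the other, both barriers taken in electronic energy above the separated molecules at ωB97M-V/def2-TZVP//B3LYP-D3(BJ)/def2-SVP in the gas phase, came out 4.0 kcal/mol too large. For the change made at C2, the barrier in electronic energy above the separated molecules at ωB97M-V/def2-TZVP//B3LYP-D3(BJ)/def2-SVP in the gas phase of the methoxymethyl member lies 1.5 kcal/mol below that of the phenyl member.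

Next come the transition states, starting from C7-C2, the bond at the varied position, and then C4-C9. By bond order is meant the Wiberg bond order in the IAO basis, at B3LYP-D3(BJ)/def2-SVP. On the progress of these bonds, the two members are about the same in the mean share of their change in bond order that the two forming bonds have made, the share of its change in bond order that C7-C2 has made and the share of its change in bond order that C4-C9 has made, all at the transition state. The transition state is early in both members. Within the methoxymethyl member, C4-C9 and C7-C2 are about equally far along at the transition state of the methoxymethyl member. On how evenly the two bonds change, the synchronicity at the transition state of the methoxymethyl member, 0.98, is larger than that at the transition state of the phenyl member, 0.84.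

The step ends at `CC1=NCC(C)=C1c1ccccc1` and `COCC1=C(C)CN=C1C`, and the reaction energy in electronic energy between the separate, relaxed molecules of the two sides at ωB97M-V/def2-TZVP//B3LYP-D3(BJ)/def2-SVP in the gas phase for the methoxymethyl member, -97.0 kcal/mol, is lower than that for the phenyl member, -94.8 kcal/mol. A final look goes to the level used for the geometries, where the barrier in electronic energy above the separated molecules at B3LYP-D3(BJ)/def2-SVP in the gas phase for the methoxymethyl member, 4.5 kcal/mol, is lower than that for the phenyl member, 6.7 kcal/mol.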